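`CS[C:4](=[S:2])[O:3][c:8]1ccccc1-c1cc(F)cc(F)c1>>CS[C:4]([S:2][c:8]1ccccc1-c1cc(F)cc(F)c1)=[O:3]`

`COc1cccc[c:8]1[O:3][C:4](SC)=[S:2]>>COc1cccc[c:8]1[S:2][C:4](SC)=[O:3]`

Each of the two reactions drawn here, read from left to right, is a 1,3 shift of an aryl group from oxygen to sulfur in O-aryl thiono compounds.

One group is swapped between the 3,5-difluorophenyl member and the methoxy member, and everything else in the two starting materials is the same. The 3,5-difluorophenyl member carries a second benzene ring with two fluorine atoms, and the methoxy member carries a methoxy group in that place. Each molecule is built on a benzene ring whose carbon C8 holds the oxygen O3. O3 links the ring to C4, the central carbon of the side chain. C4 has a double bond to the sulfur S2 and a single bond to a second sulfur, which bears a methyl group.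

The swapped group stands on the ring carbon right next to C8. It is attached beside a reacting atom, and none of its own bonds are made or broken. In the 3,5-difluorophenyl member, both fluorine atoms stand meta to the bond between the two rings, further off from the reacting atoms.

The same bonds change in both reactions. C8-S2 forms and C8-O3 breaks. O3-C4 rises to a double bond and C4-S2 drops to a single bond. In each product the ring is joined through S2 to C4, which is now a carbonyl carbon and still holds the methyl-bearing sulfur. Nothing is added or split off, so each product is an isomer of its starting material.

The numbers compared are barriers at B3LYP-D3(BJ)/def2-SVP in the gas phase; gaps of 1.0 kcal/mol or less are left uncalled; both members' barriers are counted from the reactant at its lowest located minimum; one set of geometries, from B3LYP-D3(BJ)/def2-SVP, serves both kinds of energy, and the harmonic frequencies come from there too; 298.15 K and 1 atm, ideal gas, are the conditions of the free energies.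

In electronic energy the barrier is 40.7 kcal/mol for the 3,5-difluorophenyl member and 41.5 kcal/mol for the methoxy member; with 0.8 kcal/mol between the two, the barriers are too close to call.

In free energy one finds a barrier of 39.0 kcal/mol for the 3,5-difluorophenyl member and of 40.6 kcal/mol for the methoxy member; the 3,5-difluorophenyl member's is the lower by 1.6 kcal/mol.

The barriers move by -1.7 kcal/mol for the 3,5-difluorophenyl member and by -0.9 kcal/mol for the methoxy member between electronic energy and free energy; the methoxy member's barrier less the 3,5-difluorophenyl member's makes a gap of +0.8 kcal/mol before the change and of +1.6 kcal/mol after, a move of 0.8 kcal/mol.

With 160 pairs of 145 reactions of this class counted, a barrier's move has a median size of 1.4 kcal/mol, a gap's move one of 0.3 kcal/mol, and eight of ten gaps move by no more than 0.5 kcal/mol; of the 41 pairs with a called gap in electronic energy the order is the same in free energy for 29, the other way round for none and too close to call for 12; this pair is among those counted.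

Should a further pair of this class come up, the gap in free energy is estimated as the gap in electronic energy, plus or minus 0.5 kcal/mol in eight cases of ten; against a gap's 0.3 kcal/mol, a barrier's own median move is 1.4 kcal/mol: twice as much or more; how true the harmonic treatment is lies outside these numbers.

With 0.8 kcal/mol, the move of this pair's gap lies beyond the allowance of 0.5 kcal/mol; the order of the two is too close to call in electronic energy and called in free energy, with the 3,5-difluorophenyl member the lower.

How often such an estimate holds was counted on some computed cases of the class; for further cases it may hold less often.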